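`N#Cc1ccc([N:3]=[N+:5]=[N-:9])cc1.C1CC1[C:2]#[CH:6]`

The ring comes first. Five atoms make it up: N3, N5 and N9 from the azide chain, C2 and C6 from the triple bond. I write the reaction down at once: `N#Cc1ccc([N:3]=[N+:5]=[N-:9])cc1.C1CC1[C:2]#[CH:6]>>N#Cc1ccc(-[n:3]2[n:5][n:9][cH:6][c:2]2C2CC2)cc1`. The step drawn here, read from left to right, is a 1,3-dipolar cycloaddition of an azide to an alkyne.

Now I read the drawing. N3 carries the benzene ring, and the cyano group stands para to it on that ring. N5 is the middle atom of the chain, between N3 and N9, with a formal positive charge. N9 is the terminal atom of the chain, with a formal negative charge. C2 carries the cyclopropyl group. C6 is the terminal carbon and carries the hydrogen. N3 and N9 are the two ends of the chain. C2 and C6 are the two ends of the triple bond. Each end of the chain meets one end of the triple bond.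

Two bonds form: N3-C2 and N9-C6. I check the connections on the right side. N3 is joined to N5, N5 to N9, N9 to C6, C6 to C2 and C2 back to N3, so the ring closes. N3 and C2 are neighbours there, so the benzene ring and the cyclopropyl group stand on adjacent ring atoms. On the left C2-C6 is a triple bond. On the right it is a bond of the new ring. That settles the drawing, and I move on.

I fix what the numbers mean. Here the level is B3LYP-D3(BJ)/def2-SVP in the gas phase, energies are told in electronic energy and a barrier is measured from the complex of the two partners, save where something else is named. By bond order is meant the Wiberg bond order in the IAO basis.

Now the distances. I look at N3-C2 and N9-C6, the two bonds that must form. The point at 2% of the stretch of the path in which the bonds change has an electronic energy at B3LYP-D3(BJ)/def2-SVP in the gas phase of 13.7 kcal/mol above the complex of the two partners, with 2.55 Å for N3-C2 (bond order 0.06), 2.45 Å for N9-C6 (0.08).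

Where does the transition state lie? The transition state is reached at 28% of the stretch of the path in which the bonds change.

How high is it? The saddle point carries a barrier that comes to 19.6 kcal/mol in electronic energy above the complex of the two partners at B3LYP-D3(BJ)/def2-SVP in the gas phase. Beside it I put a barrier that comes to 24.6 kcal/mol in electronic energy above the complex of the two partners at ωB97M-V/def2-TZVP//B3LYP-D3(BJ)/def2-SVP in the gas phase.

How far have the bond changes come there? Judged by how far the bond changes have come at the transition state, 22% on average (under 40% early, over 60% late), the transition state is early; the per cent of the stretch says where it lies on the way, which is another measure. The path runs in one stage.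

I commit to that and look again at N3-C2 and N9-C6. The point at 76% of the stretch of the path in which the bonds change has an electronic energy at B3LYP-D3(BJ)/def2-SVP in the gas phase of 19.6 kcal/mol below the complex of the two partners, with 1.82 Å for N3-C2 (bond order 0.83), 1.42 Å for N9-C6 (1.16).

Still, the point at 76% of that stretch is not the path's end: its energy stands 43.1 kcal/mol above the minimum at the product end of the path. The whole step carries a reaction energy that comes to -62.7 kcal/mol in electronic energy between the minima at the two ends of the path at B3LYP-D3(BJ)/def2-SVP in the gas phase.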